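`O=C[C@@:8]1(C(F)(F)F)[CH2:4][C:2](=O)[O:9]1`

The bonds at issue are C4-C2, C8-O9, C4-C8 and O9-C2, all labelled in the reaction `O=C[C@@:8]1(C(F)(F)F)[CH2:4][C:2](=O)[O:9]1>>O=C[C:8](C(F)(F)F)=[CH2:4].O=[C:2]=[O:9]`. The step drawn here, read from left to right, is a loss of carbon dioxide from a beta-lactone ([2+2] cycloreversion to an alkene). The reactant `O=C[C@@:8]1(C(F)(F)F)[CH2:4][C:2](=O)[O:9]1` contains a four-membered ring of C8, C4, C2 and O9. C2 is a carbonyl carbon: it carries an exocyclic oxygen beside its ring neighbours C4 and O9. O9 is the ring oxygen, bonded to C2 and C8. C4 is a methylene carbon between C8 and C2, with two hydrogens and no other substituent. C8 is the substituted ring carbon: beyond C4 and O9 it bears a formyl group and a trifluoromethyl group. With these four different substituents, C8 is the one stereocentre of the reactant, drawn as a single configuration. The bonds from C8 to the formyl and trifluoromethyl groups stand on both sides of the arrow. Two bonds of the ring break, C4-C2 and C8-O9, and these two share no atom. The other two ring bonds persist: C4-C8 rises to a double bond, and O9-C2 rises to a double bond. No bond forms between atoms that were apart in the reactant, and the ring gives two separate molecules. One is `[CH2:4]=[C:8](C=O)C(F)(F)F`, whose new double bond C4-C8 has a methylene end at C4, while C8 bears the formyl and trifluoromethyl groups and is no longer a stereocentre. The other is carbon dioxide, `O=[C:2]=[O:9]`, in which C2 has double bonds to O9 and to its former carbonyl oxygen. In this class one molecule passes through the saddle point; level, geometries and harmonic frequencies: B3LYP-D3(BJ)/def2-SVP, gas phase; both barriers count from the reactant at its lowest located minimum. Vibrations keep half a quantum each even at absolute zero: the zero-point energy; its change on the way to the saddle point goes into the barrier. In electronic energy 40.7 kcal/mol, with zero-point energy 38.4 kcal/mol: this reaction's correction comes to -2.3 kcal/mol. 170 reactions of the class are counted: their median correction is -2.4 kcal/mol, and four of five run from -2.8 kcal/mol to -2.0 kcal/mol. What to try on a further reaction of the class: take off 2.4 kcal/mol, allow a margin of 0.4 kcal/mol; at least four cases in five stayed inside that. Here: 40.7 kcal/mol less 2.4 kcal/mol leaves 38.3 kcal/mol, against 38.4 kcal/mol computed: 0.1 kcal/mol apart, inside the margin.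

How often such an estimate holds was counted on some computed cases of the class; for further cases it may hold less often.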